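Let us start with what is on the board: `CCO[C:4]1=[CH:8][CH2:3][CH2:11][CH:2]=[C:6]1C.[CH:1]#[CH:9]>>CCO[c:4]1[cH:8][cH:3][cH:11][cH:2][c:6]1C.[CH2:1]=[CH2:9]`. The ring has six members. C4 carries the ethoxy group and is double-bonded to C8, while C6 carries the methyl group and is double-bonded to C2, and C4 and C6 are joined directly. The reacting ring carbons are C3 and C11, which are saturated and adjacent, and each holds a hydrogen that has to move: H3 on C3, H11 on C11. C3 stands next to C8 and C11 next to C2, so neither substituent sits on a reacting atom. The alkyne, C1 and C9, carries no substituent at all. H3-C1 and H11-C9 form, H3-C3 and C11-H11 break, C1-C9 drops from a triple to a double bond, and C3-C11 gains double-bond character as the ring becomes aromatic.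

As drawn, from left to right, this step is a transfer of two hydrogens from a cyclohexadiene to an alkyne, drawn as one step.

How high is the saddle point of this transfer? And which figure do we then call the barrier? We settle our convention here: the level is ωB97M-V/def2-TZVP//B3LYP-D3(BJ)/def2-SVP in the gas phase, the energies are given in electronic energy and a barrier is counted from the separated molecules, unless something else is named. On that footing the calculation gives a 35.9 kcal/mol barrier above the separated molecules, in electronic energy at ωB97M-V/def2-TZVP//B3LYP-D3(BJ)/def2-SVP in the gas phase.

Now we walk through the kinds of energy. Zero-point energy comes next, and the board now holds a 33.2 kcal/mol barrier above the separated molecules, in electronic energy with zero-point energy at ωB97M-V/def2-TZVP//B3LYP-D3(BJ)/def2-SVP in the gas phase. Enthalpy brings us to a 32.4 kcal/mol barrier above the separated molecules, in enthalpy at ωB97M-V/def2-TZVP//B3LYP-D3(BJ)/def2-SVP in the gas phase. We go on to free energy and write down a 43.0 kcal/mol barrier above the separated molecules, in free energy (harmonic, 1 atm) at ωB97M-V/def2-TZVP//B3LYP-D3(BJ)/def2-SVP in the gas phase.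

The treatment of low modes after Grimme gives each vibration an entropy between that of a harmonic oscillator and that of a free rotor, closer to the rotor the softer the vibration, while zero-point energy and enthalpy stay harmonic. With that treatment the saddle point carries a 43.5 kcal/mol barrier above the separated molecules, in free energy (low modes after Grimme, 1 atm) at ωB97M-V/def2-TZVP//B3LYP-D3(BJ)/def2-SVP in the gas phase.

Now the standard state. The harmonic treatment gives a 41.1 kcal/mol barrier above the separated molecules, in free energy (harmonic, 1 M) at ωB97M-V/def2-TZVP//B3LYP-D3(BJ)/def2-SVP in the gas phase. The Grimme treatment gives a 41.6 kcal/mol barrier above the separated molecules, in free energy (low modes after Grimme, 1 M) at ωB97M-V/def2-TZVP//B3LYP-D3(BJ)/def2-SVP in the gas phase.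

All of these count from the separated molecules. What happens to the figure when we start from the complex of the two partners instead? Here we find a 37.9 kcal/mol barrier above the complex of the two partners, in electronic energy at ωB97M-V/def2-TZVP//B3LYP-D3(BJ)/def2-SVP in the gas phase. For free energy with the Grimme treatment, the same zero has a 36.3 kcal/mol barrier above the complex of the two partners, in free energy (low modes after Grimme, 1 atm) at ωB97M-V/def2-TZVP//B3LYP-D3(BJ)/def2-SVP in the gas phase.

How far apart do the two zeros lie? Counted from the complex of the two partners the barrier in electronic energy at B3LYP-D3(BJ)/def2-SVP in the gas phase is 3.3 kcal/mol higher than counted from the separated molecules. The depth of the complex is no sharp number here: in a double-zeta basis close partners borrow each other's basis functions, and that lowers both the complex and the transition state by a few kcal/mol against the separated molecules.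

Where does the step lead? The step has a -54.5 kcal/mol reaction energy between the minima at the two ends of the path, in electronic energy at B3LYP-D3(BJ)/def2-SVP in the gas phase. The same step has a -49.3 kcal/mol reaction energy between the minima at the two ends of the path, in electronic energy at ωB97M-V/def2-TZVP//B3LYP-D3(BJ)/def2-SVP in the gas phase.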